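From the labels of `CC(C)[NH:8][CH2:3][CH3:1]>>[H]/[C-:3]=[NH+:8]/C(C)C.[CH4:1]`, the bond to make is C1-H3 and the bonds to break are C3-H3 and C3-C1. The steps classed with this one are steps that start from one molecule, taken from two public data sets and computed anew; they share one pattern of bonds with it: a carbon-hydrogen bond forms, a carbon-carbon bond breaks, a carbon-hydrogen bond breaks and a carbon-nitrogen single bond becomes a double bond. The class takes in which changing bonds share an atom and leaves out all else in a structure; in size the members go up to 10 non-hydrogen atoms. The reactant is a neutral secondary amine with no formal charge on any atom. N8 carries one hydrogen, an isopropyl group and an ethyl group. The central carbon of the isopropyl group is attached to N8, bears two methyl groups and one hydrogen, and has no label. In the ethyl group, C3 is the methylene carbon and C1 the methyl carbon. C3 bears H3, a second hydrogen, C1 and N8, and C1 bears three hydrogens besides its bond to C3. H3 and C1 both start on C3 and end up bonded to each other, away from it. C3-N8 rises to a double bond. Two molecules result. One is methane, in which H3 is the fourth hydrogen on C1. In the other, C3 bears a single hydrogen, the double bond to N8 and a formal negative charge, while N8 bears a hydrogen, the isopropyl group and a formal positive charge. At the saddle point, three of the four named atoms form a ring and the other labelled atom lies outside it. Both barriers are electronic energies in the gas phase, counted from the minimum at the reactant end of the path, on geometries from B3LYP-D3(BJ)/def2-SVP. This step's barrier is 73.4 kcal/mol at B3LYP-D3(BJ)/def2-SVP and 79.0 kcal/mol at ωB97M-V/def2-TZVP: it moves by +5.6 kcal/mol. For that change the class's median is +5.3 kcal/mol over 94 steps computed alike; eight of ten lie between +0.8 kcal/mol and +9.3 kcal/mol; this step lies inside that span. For a next step computed alike expect the barrier at ωB97M-V/def2-TZVP within 4.5 kcal/mol of its barrier at B3LYP-D3(BJ)/def2-SVP plus the class's median: eight of ten or more of the counted steps lay inside. This step's own barriers, 73.4 kcal/mol at B3LYP-D3(BJ)/def2-SVP and 79.0 kcal/mol at ωB97M-V/def2-TZVP, differ by 5.6 kcal/mol; the sum with the median, 78.7 kcal/mol, is 0.3 kcal/mol off, within the allowance. This step belongs to the 94 steps counted.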